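Which bonds change when these two molecules meet, and what barrier does the step have?

Start with the drawing: `[CH:6]#[N+:5][CH2-:7].FC(F)C[C:1]#[CH:4]>>FC(F)C[C:1]1=[CH:4][CH2:7][N:5]=[CH:6]1`. As drawn, from left to right, this step is a 1,3-dipolar cycloaddition of a nitrile ylide to an alkyne.

In the nitrile ylide `[CH:6]#[N+:5][CH2-:7]`, C6 carries one hydrogen and a triple bond to N5, the atom with the positive formal charge. C7, the other neighbour of N5, is a methylene end with the negative formal charge. In the alkyne `[CH:4]#[C:1]CC(F)F`, C4 is the terminal carbon with one hydrogen, and C1 carries a methylene that leads on to a difluoromethyl group. Two bonds form: C6-C1 joins one end of the ylide to the substituted alkyne carbon, and C7-C4 joins its other end to the terminal alkyne carbon. C1-C4, a triple bond as drawn, is a double bond in the product, and the triple bond at N5 is a double bond there. The product `FC(F)C[C:1]1=[CH:4][CH2:7][N:5]=[CH:6]1` is a neutral five-membered ring of C1, C4, C7, N5 and C6.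

A solvent model enters by single points alone, on the geometries optimised in the gas phase; barriers are heights above the separated molecules; one level serves throughout, B3LYP-D3(BJ)/def2-SVP, and the energies are electronic. This step has a barrier of 6.1 kcal/mol in the gas phase and one of 8.3 kcal/mol in a conductor-like polarizable continuum model of acetonitrile; the shift with the change of medium is +2.2 kcal/mol. Looking at all 305 counted steps of this class, the median shift of the barrier is +1.8 kcal/mol; eight of ten lie between +1.1 kcal/mol and +2.6 kcal/mol; this step, itself counted, lies within that span. With a further step of the class in view, to get the barrier in the conductor-like model of acetonitrile, add 1.8 kcal/mol to the one in the gas phase, the margin being 0.8 kcal/mol, the farthest that the span runs from its median; what the margin covers is the shift's spread among the counted steps, not a model's error. For the step at hand, 6.1 kcal/mol plus 1.8 kcal/mol gives 7.9 kcal/mol; computed in the conductor-like model of acetonitrile, the barrier is 8.3 kcal/mol; the two lie 0.4 kcal/mol apart, inside the margin; the barrier in the gas phase, left as it is, lies 2.2 kcal/mol from the value computed in the conductor-like model of acetonitrile.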